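The exam question: follow the step `COC(=O)[N:1]=[N+:2]=[N-:7].C[C:4](CO)=[CH2:5]>>COC(=O)[N:1]1[N:2]=[N:7][CH2:5][C@@:4]1(C)CO` along its path from the reactant end to the product end, and state where its transition state lies and how high its barrier stands.

The ring of atoms in which the bonds change has five members: N1, N2, N7, C5 and C4. The azide `COC(=O)[N:1]=[N+:2]=[N-:7]` brings three of them as a chain. N1 carries the ester group, a carbonyl with a methoxy group on it, N2 is the central atom with a formal positive charge, and N7 is the terminal atom with a formal negative charge. The alkene `[CH2:5]=[C:4](C)CO` brings the other two. C4 carries a methyl group and a hydroxymethyl group, and C5 is the methylene end of the double bond. As drawn, from left to right, this step is a 1,3-dipolar cycloaddition of an azide to an alkene.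

Two bonds form, N1-C4 and N7-C5, and each joins an end of the chain of three nitrogens to an end of the double bond. C4-C5 drops to a single bond and N1-N2 drops to a single bond. The product `COC(=O)[N:1]1[N:2]=[N:7][CH2:5][C@@:4]1(C)CO` is a five-membered ring in which N1 still bears the ester group and C4 still bears the methyl and hydroxymethyl groups, while N2 and N7 are joined by a double bond.

Two conventions come in here. What follows is electronic energy at B3LYP-D3(BJ)/def2-SVP in the gas phase, with each barrier counted from the complex of the two partners, wherever nothing else is named. Bond orders are Wiberg bond orders in the IAO basis and charges are IAO charges.

The path itself is told at the atoms of the two forming bonds. Take N1 with C4 and N7 with C5: once 26% of the stretch of the path in which the bonds change lies behind, the electronic energy at B3LYP-D3(BJ)/def2-SVP in the gas phase has come to 15.5 kcal/mol above the complex of the two partners; N1-C4 measures 2.41 Å (bond order 0.13), N7-C5 measures 2.29 Å (0.23).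

Where does the transition state lie? The transition state comes at 38% of the stretch of the path in which the bonds change.

How high is that transition state? The calculation gives a barrier of 16.4 kcal/mol at B3LYP-D3(BJ)/def2-SVP in the gas phase, in electronic energy, above the complex of the two partners, beside a barrier of 21.9 kcal/mol at ωB97M-V/def2-TZVP//B3LYP-D3(BJ)/def2-SVP in the gas phase, in electronic energy, above the complex of the two partners.

How far have the two forming bonds changed at the transition state? At the transition state the two forming bonds stand, on average, at 30% of their change in bond order; under 40% counts as early and over 60% as late, so it is early; the per cent of the stretch measures something else, the place on the way. The path has a single stage.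

Return to N1-C4 and N7-C5: once 73% of the stretch of the path in which the bonds change lies behind, the electronic energy at B3LYP-D3(BJ)/def2-SVP in the gas phase has come to 3.0 kcal/mol above the complex of the two partners; N1-C4 measures 1.99 Å (bond order 0.57), N7-C5 measures 1.60 Å (0.88). From the point at 73% of that stretch the energy has 28.1 kcal/mol yet to fall to the minimum at the product end of the path. The step comes with a -25.1 kcal/mol reaction energy at B3LYP-D3(BJ)/def2-SVP in the gas phase, in electronic energy, between the minima at the two ends of the path.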